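Two bonds have to be made when `CS/[CH:4]=[CH:2]/[CH:5]=[CH2:8]` meets `c1cc(C[CH:6]=[O:3])co1`, and the labels say which atoms are on offer. C6 and O3 are the two ends of the carbonyl group, C4 and C8 are the two ends of the diene, and C4 carries the methylthio group. Each end of the carbonyl group has to find one end of the diene, and that leaves two pairings. One makes C8-C6 and C4-O3, as drawn in `CS/[CH:4]=[CH:2]/[CH:5]=[CH2:8].c1cc(C[CH:6]=[O:3])co1>>CS[C@H:4]1[CH:2]=[CH:5][CH2:8][C@@H:6](Cc2ccoc2)[O:3]1`; this is the meta pairing. The other makes C4-C6 and C8-O3, the ortho pairing. In either pairing, C6-O3 drops to a single bond, C2-C4 drops to a single bond, C8-C5 drops to a single bond, and C5-C2 rises to a double bond. Either way a ring of six atoms closes, with O3 as one of its members.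

Each pairing then splits again by name, endo or exo, and the products differ accordingly: `CS[C@H]1C=CC[C@@H](Cc2ccoc2)O1` on the endo meta path, `CS[C@@H]1C=CC[C@@H](Cc2ccoc2)O1` on the exo meta path, `CS[C@@H]1C=CCO[C@H]1Cc1ccoc1` on the exo ortho path and `CS[C@H]1C=CCO[C@H]1Cc1ccoc1` on the endo ortho path. That makes four paths from one pair of molecules, and a careful reader has three things to ask of them. How far have the forming bonds come at each transition state? How high is each barrier? And what differs between the transition states of these paths?

Start with the transition states. The reacting atoms form a ring of six atoms on each of the four paths, but the atoms being joined differ by pairing. Progress needs a yardstick before it can be compared: the bond orders are of Wiberg's kind, in the IAO basis and the charges are IAO charges, at B3LYP-D3(BJ)/def2-SVP. On the meta side, the two forming bonds have made 39% of their change in bond order on average at the transition state of the endo meta path, and the two forming bonds have made 39% of their change in bond order on average at the transition state of the exo meta path. On the ortho side, the two forming bonds have made 44% of their change in bond order on average at the transition state of the endo ortho path, and the two forming bonds have made 44% of their change in bond order on average at the transition state of the exo ortho path. A single figure per path averages two bonds, and what that average hides is a question to come back to.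

Now the heights, and with them the convention behind every one: unless the sentence names something else, read every energy as electronic energy at ωB97M-V/def2-TZVP on geometries from B3LYP-D3(BJ)/def2-SVP in the gas phase and every barrier as measured from the separated molecules. Set side by side, in rising order of the barrier in electronic energy above the separated molecules at ωB97M-V/def2-TZVP//B3LYP-D3(BJ)/def2-SVP in the gas phase: the endo meta path, 18.7 kcal/mol, and the exo meta path, 19.7 kcal/mol, about the same; the endo ortho path, 25.3 kcal/mol, and the exo ortho path, 25.7 kcal/mol, about the same. The two meta paths need a closer look. In the calculation, the barrier in electronic energy above the separated molecules at ωB97M-V/def2-TZVP//B3LYP-D3(BJ)/def2-SVP in the gas phase of the exo meta path and that of the endo meta path lie 1.0 kcal/mol apart, which counts as about the same. For that pair, the endo meta path and the exo meta path lie too close to name a winner. Across the fork, the barrier in electronic energy above the separated molecules at ωB97M-V/def2-TZVP//B3LYP-D3(BJ)/def2-SVP in the gas phase of the endo ortho path lies 6.6 kcal/mol above that of the endo meta path, and the barrier in electronic energy above the separated molecules at ωB97M-V/def2-TZVP//B3LYP-D3(BJ)/def2-SVP in the gas phase of the exo ortho path lies 7.0 kcal/mol above that of the endo meta path. At the product end of each path, in rising order of the reaction energy in electronic energy between the separate, relaxed molecules of the two sides at ωB97M-V/def2-TZVP//B3LYP-D3(BJ)/def2-SVP in the gas phase: the exo meta path, -31.5 kcal/mol; the endo ortho path, -28.3 kcal/mol, and the endo meta path, -28.1 kcal/mol, and the exo ortho path, -27.5 kcal/mol, about the same.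

What sets the transition states apart? One question is where each stands on its path. Here the transition state of the endo meta path is early, and the transition state of the exo meta path is early. On the ortho side, the transition state of the endo ortho path is central, and the transition state of the exo ortho path is central.

The next question is what the averages hid, the balance between the two forming bonds. On the meta side, C8-C6 is further along than C4-O3 at the transition state of the endo meta path, and at the transition state of the exo meta path, C8-C6 is further along than C4-O3. How even is the making of the two bonds on each path? In rising order of the synchronicity at the transition state: the endo meta path, 0.55; the exo meta path, 0.63; the endo ortho path, 0.95, and the exo ortho path, 0.97, about the same.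

That leaves the charges, which can be compared atom by atom between the pairings. On the endo side, the optimised saddle point of the meta pairing has C8 with a charge of -0.29 e at the transition state of the endo meta path, beside C4 with a charge of -0.15 e and C6 with a charge of 0.18 e. The ortho pairing has C4 with a charge of -0.26 e at the transition state of the endo ortho path, beside C8 with a charge of -0.12 e and C6 with a charge of 0.16 e. One atom remains to be looked at on all four paths, the carbonyl oxygen: in rising order of the charge on O3 at the transition state: the endo meta path, -0.54 e; the exo meta path, -0.51 e; the endo ortho path, -0.43 e, and the exo ortho path, -0.43 e, about the same.

Does the charge on O3 at the transition state go along with the barrier here?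

Among the four paths, in every pair that differs in both, the lower barrier in electronic energy above the separated molecules at ωB97M-V/def2-TZVP//B3LYP-D3(BJ)/def2-SVP in the gas phase goes with the more negative charge on O3 at the transition state.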